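`C[C@H:9]([CH:3]=O)[CH2:8][OH:7]`

Let us put the bond changes on the board. H7-H3 forms. C3-H3 breaks, C9-C8 breaks, and O7-H7 breaks. On the two bonds that remain in the fragments, C9-C3 rises to a double bond and C8-O7 rises to a double bond.

The molecule we start from is `C[C@H:9]([CH:3]=O)[CH2:8][OH:7]`. C9 is the stereocentre. It carries a methyl group, the aldehyde carbon C3 with its hydrogen H3, and the methylene carbon C8, which bears the hydroxyl oxygen O7 and through it H7. We trace the reacting atoms round: H7, O7, C8, C9, C3, H3, and back to H7. That is a ring of six atoms at the transition state. What comes out are three fragments, namely `CC=C=O`, `C=O` and `[H][H]`.

So what do we want to know? Do these bonds change in one go or in separate stages? Where on the path does the transition state lie? How do the two hydrogen-releasing bonds stand relative to the carbon-carbon bond at the top? And how high is the climb?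

We need our conventions on the board: energies are given in electronic energy at B3LYP-D3(BJ)/def2-SVP in the gas phase, unless something else is named, and a barrier is counted from the minimum at the reactant end of the path. Also, bond orders are Wiberg bond orders in the IAO basis.

We walk the path from the reactant end, and we stop where the two hydrogens can be looked at alongside the carbon skeleton. In the calculation, 24% into the stretch of the path in which the bonds change, the electronic energy at B3LYP-D3(BJ)/def2-SVP in the gas phase stands at 45.8 kcal/mol above the minimum at the reactant end of the path; H7-H3 is 1.39 Å long (bond order 0.08), C3-H3 is 1.31 Å long (0.76), C9-C8 is 2.01 Å long (0.74), O7-H7 is 1.00 Å long (0.76).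

Now the question of stages. According to the calculation, along the path the bonds change in one stage.

Next we look for the top of the path. The calculation finds that the transition state lies at 50% of the stretch of the path in which the bonds change. Counting by the bonds themselves, judged by how far the bond changes have come, the transition state is late.

Let us stay at that saddle point and ask about the three bonds that are being given up. For the two bonds to hydrogen, the calculation says that at the transition state, C3-H3 and O7-H7 are about equally far along. Set against the skeleton, C3-H3 is further along than C9-C8 at the transition state.

What does all this cost? For the climb the calculation gives a 76.7 kcal/mol barrier in electronic energy above the minimum at the reactant end of the path at B3LYP-D3(BJ)/def2-SVP in the gas phase. On the same geometries, the calculation gives an 86.2 kcal/mol barrier in electronic energy above the minimum at the reactant end of the path at ωB97M-V/def2-TZVP//B3LYP-D3(BJ)/def2-SVP in the gas phase.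

What remains is the product end of the stretch. There we look at the hydrogen molecule, and at how the three fragments stand to one another across C9-C8, C3-H3 and O7-H7. The calculation shows that 97% into the stretch of the path in which the bonds change, the electronic energy at B3LYP-D3(BJ)/def2-SVP in the gas phase stands at 60.1 kcal/mol above the minimum at the reactant end of the path; H7-H3 is 0.76 Å long (bond order 0.95), C3-H3 is 2.41 Å long (0.01), C9-C8 is 2.31 Å long (0.15), O7-H7 is 1.96 Å long (0.04).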